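The bonds to make and break are named by the labels in `CCC[C:7]([CH-:2][N+:1]#[C:9]C)=[C:6](C)[CH3:4]>>CCC/[C:7](=[CH:2]/[N:1]=[CH:9]/C)[C:6](C)=[CH2:4]`: H4-C9 forms and H4-C4 breaks. As drawn, from left to right, this step is a [1,6] shift of hydrogen from a methyl group, cis to the dipole on the far carbon of the vinyl group, to the nitrile carbon of a C-vinyl nitrile ylide, giving a 2-azatriene. What do you have on the left? It is an open chain with a formal plus charge on N1 and a formal minus charge on C2, and C2 bears one hydrogen. A triple bond joins N1 to C9, and C9 carries a methyl group. C2 is bonded to C7, which bears a propyl group and is double-bonded to C6. C6 carries a methyl group and also C4, the methyl carbon that holds H4. Which other bonds change in the drawing? C4-C6 rises to a double bond, C7-C2 rises to a double bond, and C6-C7 drops to a single bond. What is new on the right? The formal charges are gone, a double bond joins N1 to C9, C9 bears the former H4 and its methyl group, and C4 is a methylene end. Gas phase, electronic energies, barriers from the reactant at its lowest located minimum; the geometries come from B3LYP-D3(BJ)/def2-SVP. This step's barrier is 13.1 kcal/mol at B3LYP-D3(BJ)/def2-SVP and 14.5 kcal/mol at B3LYP-D3(BJ)/def2-TZVP: it moves by +1.4 kcal/mol. In its class the 166 steps computed alike have a median move of +1.4 kcal/mol; eight of ten are found in the span from +1.1 kcal/mol to +1.7 kcal/mol: this step lies inside that span. On a next step computed alike the B3LYP-D3(BJ)/def2-SVP barrier and the class's median together estimate the barrier that B3LYP-D3(BJ)/def2-TZVP would give, allowance 0.3 kcal/mol: no fewer than eight of ten counted steps lay within the allowance. Before anything is added, this step's two barriers stand 1.4 kcal/mol apart; adding the median gives 14.5 kcal/mol and leaves 0.0 kcal/mol: within the allowance. This step belongs to the 166 steps counted.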